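Which groups sit on or next to the reacting atoms? The labelled structures of both sides show them: `CO[B:9](OC)[CH2:6]/[CH:2]=[CH:1]/Cl.FC(F)C[CH:3]=[O:4]>>CO[B:9](OC)[O:4][C@H:3](CC(F)F)[C@@H:1](Cl)[CH:2]=[CH2:6]`.

The step drawn here, read from left to right, is an allylboration of an aldehyde.

What is the boron compound on the left? It is a boronic ester. B9 carries two methoxy groups and the methylene carbon C6. C6 is bonded to C2, C2 is double-bonded to C1, and C1 carries one hydrogen and a chlorine atom. Chlorine and C6 stand trans across that double bond as drawn.

What is its companion? It is an aldehyde. C3 is double-bonded to O4 and carries one hydrogen and a methylene group, and that methylene group is bonded to a difluoromethyl group.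

What stands on the right? There is one molecule, a borate ester. B9 carries three oxygen atoms: O4 and those of the two methoxy groups. O4 is bonded to C3, and C3 is bonded to C1. Both of these carbons are stereocentres as drawn, each with one hydrogen. C3 bears the fluorinated chain, while C1 bears the chlorine atom and a vinyl group made up of C2 and C6, with C6 as its terminal methylene carbon.

Which bonds are new, and which are gone? C1-C3 forms, between the carbon with the chlorine atom and the aldehyde carbon. B9-O4 forms as well. C6-B9 breaks.

Which bonds change between double and single? C2-C6 rises to a double bond. C1-C2 drops to a single bond, and O4-C3 drops to a single bond.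

One set of geometries, optimised at B3LYP-D3(BJ)/def2-SVP, serves both levels; electronic energies in the gas phase are used throughout; a reaction energy is the difference between the separate, relaxed molecules of the two sides. The reaction energy of this step is -41.6 kcal/mol at B3LYP/def2-SVP, -49.1 kcal/mol at B3LYP-D3(BJ)/def2-SVP; that is a shift of -7.5 kcal/mol. Over 98 counted steps of this class, the median shift is -5.9 kcal/mol and eight of ten fall between -7.0 kcal/mol and -4.7 kcal/mol; among those counted, this step lies under that span. For a further step of this class, take 5.9 kcal/mol off the value at B3LYP/def2-SVP, and the result estimates its reaction energy at B3LYP-D3(BJ)/def2-SVP, allowing 1.2 kcal/mol, that span's farthest reach from its median; such a margin covers the move from one level to the other and says nothing of the error left at the second. Applied to this step, the rule turns -41.6 kcal/mol into -47.5 kcal/mol (less 5.9 kcal/mol), against -49.1 kcal/mol at B3LYP-D3(BJ)/def2-SVP; 1.6 kcal/mol apart, outside the margin.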